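`C[C:4](=O)[CH:7](C)[NH:8][NH:6]C`

Let us draw the ring in which the bonds change. At the saddle point the reacting atoms close a ring of five: C4, C7, N8, N6 and H6. We read it off the reactant `C[C:4](=O)[CH:7](C)[NH:8][NH:6]C`. C4 is the carbonyl carbon of the acetyl group. It is bonded to C7, which also bears a methyl group. C7 is bonded to N8, N8 to N6, and N6 carries a methyl group and H6.

Now we go round the ring. The bond C7-C4 breaks, and this sets the acetyl group free from the chain. The bond N6-H6 breaks, and the bond C4-H6 forms, so the hydrogen passes from the nitrogen end of the chain to the carbonyl carbon. That gives `CC=O`. What stays is the chain from C7 through N8 to N6, drawn as `C/[N:6]=[NH+:8]/[CH-:7]C`, with a negative formal charge on C7, a positive one on N8, and a double bond between N8 and N6. One molecule has become two.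

We need a convention for the energies: what follows is electronic energy at B3LYP-D3(BJ)/def2-SVP in the gas phase wherever nothing else is named, with each barrier counted from the minimum at the reactant end of the path. The geometries of the saddle point and of the minima on both sides come from that same level. How high is the climb there? The calculation gives a 55.6 kcal/mol barrier in electronic energy above the minimum at the reactant end of the path at B3LYP-D3(BJ)/def2-SVP in the gas phase. And where do the two products end up? For them we get a reaction energy of 33.0 kcal/mol in electronic energy between the minima at the two ends of the path at B3LYP-D3(BJ)/def2-SVP in the gas phase.

The open questions are these. How much does the barrier move when we put other levels on these geometries, and which way?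

We start by keeping the functional and the basis set and taking the dispersion term away. The calculation then gives a 56.4 kcal/mol barrier in electronic energy above the minimum at the reactant end of the path at B3LYP/def2-SVP//B3LYP-D3(BJ)/def2-SVP in the gas phase. Put as a difference, at B3LYP-D3(BJ)/def2-SVP, in electronic energy, the D3(BJ) dispersion term moves the barrier, counted from the minimum at the reactant end of the path, by 0.8 kcal/mol, which counts as about the same. The reaction energy goes alongside as a reaction energy of 31.2 kcal/mol in electronic energy between the minima at the two ends of the path at B3LYP/def2-SVP//B3LYP-D3(BJ)/def2-SVP in the gas phase.

Next we change functional and basis set. The single points give a 65.2 kcal/mol barrier in electronic energy above the minimum at the reactant end of the path at M06-2X/def2-TZVP//B3LYP-D3(BJ)/def2-SVP in the gas phase. Against our starting level, going from B3LYP-D3(BJ)/def2-SVP to M06-2X/def2-TZVP//B3LYP-D3(BJ)/def2-SVP, in electronic energy in the gas phase, raises the barrier, counted from the minimum at the reactant end of the path, by 9.6 kcal/mol. For the products the same level gives a reaction energy of 39.1 kcal/mol in electronic energy between the minima at the two ends of the path at M06-2X/def2-TZVP//B3LYP-D3(BJ)/def2-SVP in the gas phase.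

One functional is left, with the same basis set as the previous one. It gives a 64.9 kcal/mol barrier in electronic energy above the minimum at the reactant end of the path at ωB97M-V/def2-TZVP//B3LYP-D3(BJ)/def2-SVP in the gas phase. For the products we write down a reaction energy of 40.4 kcal/mol in electronic energy between the minima at the two ends of the path at ωB97M-V/def2-TZVP//B3LYP-D3(BJ)/def2-SVP in the gas phase. As for the barrier, going from B3LYP-D3(BJ)/def2-SVP to ωB97M-V/def2-TZVP//B3LYP-D3(BJ)/def2-SVP, in electronic energy in the gas phase, raises the barrier, counted from the minimum at the reactant end of the path, by 9.3 kcal/mol.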